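`[cH:1]1ccc([c:8]([CH3:6])[c:3]1-[n:5]1[c:9](c(n[n:7]1)C(Nc1nc2c(cccc2)cc1)=O)[CH3:2])C`

The groups flanking the single bond N5-C3 come first, and the drawing gives them: `[cH:1]1ccc([c:8]([CH3:6])[c:3]1-[n:5]1[c:9](c(n[n:7]1)C(Nc1nc2c(cccc2)cc1)=O)[CH3:2])C`. Of the four atoms beside the axis, C9 bears a methyl group, N7 is bare, C8 bears a methyl group and C1 bears a hydrogen. A neural network potential named OrbMol v2 gave both energies and geometries.

The drawing divides at that bond into two halves. On one side N5 lies in a five-membered aromatic ring holding three nitrogen atoms in a row, N5, N7 and one unlabelled, followed by two carbons, the last of which is C9. The carbon between that unlabelled nitrogen and C9 carries an amide arm: a carbonyl group, then a nitrogen with its hydrogen, then a quinoline ring joined at the carbon beside the quinoline nitrogen. That arm sits one ring atom beyond C9, away from N5-C3. On the other side C3 lies in a benzene ring, and the ring carbon next to C8, on the far side from C3, holds a further methyl group. The names H2 and H6 refer to one hydrogen on each of the two methyl groups beside the axis, and H1 is the hydrogen on C1.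

Both ends of the step carry one drawing, with every bond kept. The step is a biaryl-type turn through the plane.

Several things stay open on paper. What angle do the rings hold between them at each of the three points? Which atoms pass which on the way through? Which contacts are tightest at the top, and do N5-C3 and the angle at N5 change there? What does the passage cost, and do the two ends differ in energy?

At the outset the twist of one ring against the other is about 70°, at the top 0°, at the finish about 70°, and the torsion angle C9-N5-C3-C8 measures 180° at the top. Going through the plane brings C9 past C1 and N7 past C8. On the edge where C9 faces C1, the closest contact at the top is H2···H1 at 2.01 Å, and on the edge where N7 faces C8, the closest contact at the top is N7···H6 at 2.44 Å. The potential imitates ωB97M-V in def2-TZVPD. N5-C3 measures 1.45 Å at the top, against 1.43 Å at the outset and 1.43 Å at the finish, and the angle C9-N5-C3 is 128° at the outset, 132° at the top and 128° at the finish.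

Barriers count from the first minimum, as gas-phase electronic energy. The passage carries a 10.9 kcal/mol barrier. One initial conformer underlies the barrier. End minus start comes to 0.0 kcal/mol, and the two count as level. The passage with C9 facing C8 was not computed.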